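Start with the groups on the reacting atoms, as drawn in `C[C:7]#[N+:9][C-:6](c1ccc(Cl)cc1)[CH:2]=[CH2:1]>>C[C:7]1=[N:9][C:6](c2ccc(Cl)cc2)=[CH:2][CH2:1]1`: a methyl group sits on C7, a para-chlorophenyl group sits on C6, and C2 and C1 make up the vinyl group on C6. The step drawn here, read from left to right, is a 1,5-electrocyclisation of a C-vinyl nitrile ylide.

Now the reactant, atom by atom. The reacting atoms form an open chain: C1, C2, C6, N9, C7. C1 is a methylene end, double-bonded to C2, and C2 carries one hydrogen. A single bond joins C2 to C6. C6 bears no hydrogen; its three neighbours are C2, N9 and the ring carbon of the aryl group, and it carries the formal negative charge. N9 carries the formal positive charge and is bonded to C6 and C7, with a triple bond to C7. C7 has two neighbours, N9 and the methyl carbon. The chlorine stands para to the ring carbon attached to C6. The methyl group and the aryl group stay untouched in this step.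

The two ends of the chain are C1 and C7. C7-C1 forms, the one new bond of the step, and it closes a five-membered ring made of C7, N9, C6, C2 and C1. C2-C1 drops to a single bond. C6-C2 rises to a double bond. The triple bond C7-N9 becomes a double bond. No hydrogen moves. In `C[C:7]1=[N:9][C:6](c2ccc(Cl)cc2)=[CH:2][CH2:1]1` the new ring carries no formal charge, and C1 is now a ring methylene between C7 and C2.

On geometries from B3LYP-D3(BJ)/def2-SVP throughout: electronic energies in the gas phase, with barriers from the reactant at its lowest located minimum. This step's barrier is 11.4 kcal/mol at B3LYP-D3(BJ)/def2-SVP and 8.8 kcal/mol at ωB97M-V/def2-TZVP: it moves by -2.6 kcal/mol. Among the 66 steps of its class computed alike the median move is -2.7 kcal/mol; between -3.4 kcal/mol and -2.2 kcal/mol lie eight of ten: this step lies inside that span. In eight of ten or more of these steps the class's median, added to the barrier at B3LYP-D3(BJ)/def2-SVP, gave the barrier at ωB97M-V/def2-TZVP to within 0.7 kcal/mol: on a next step of the class computed alike allow for that much. This step's own sum, 8.7 kcal/mol, misses its barrier at ωB97M-V/def2-TZVP by 0.1 kcal/mol: within the allowance; taken as it is, the barrier at B3LYP-D3(BJ)/def2-SVP misses that at ωB97M-V/def2-TZVP by 2.6 kcal/mol; this step is itself among the 66 steps counted.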